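The ethyl member: `CC[C:1]1=[CH:4][CH:2]=[CH:7][C@@H:6]1[B:3](OC)OC>>CC[C:1]1([B:3](OC)OC)[CH:4]=[CH:2][CH:7]=[CH:6]1`. The 4-pyridyl member: `CO[B:3](OC)[C@H:6]1[CH:7]=[CH:2][CH:4]=[C:1]1c1ccncc1>>CO[B:3](OC)[C:1]1(c2ccncc2)[CH:6]=[CH:7][CH:2]=[CH:4]1`. The pair shown is made of two reactions of a single class: from left to right as drawn, a [1,5]-sigmatropic shift of a boryl group around a cyclopentadiene ring each time.

The single change between the two structures is the group on C1: an ethyl group in the ethyl member, a 4-pyridyl ring in the 4-pyridyl member. The ethyl group is tied to C1 through its methylene carbon, the 4-pyridyl ring through the ring carbon opposite its nitrogen. Each left-hand side is a cyclopentadiene, a ring of five carbons with two double bonds and one saturated carbon. That saturated carbon is C6, which bears a hydrogen and the dimethoxyboryl group, attached through boron atom B3. On this side C1 is joined to C6 and double-bonded to C4, and C2 is double-bonded to C7. Each right-hand side is also a cyclopentadiene, with C1 as the saturated carbon, bearing both B3 and the group that differs. In both members the B3-C1 bond is new and the B3-C6 bond is gone. C1-C4 drops to a single bond, and so does C2-C7. C6-C7 rises to a double bond, and so does C4-C2. The group that differs therefore stands on an atom whose bonds change, on both sides of the arrow: on the left-hand side its carbon neighbour C6 holds the boron, and on the right-hand side it shares C1 with the boron.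

The level B3LYP-D3(BJ)/def2-SVP and electronic energy are common to the four reaction energies; either member's reaction energy is a difference between the reactant and the product, each at its lowest located minimum: right-hand side less left-hand side; which member has the lower, that is the more negative, reaction energy is said only for differences above 1.0 kcal/mol; in the solvent model no structure is relaxed again: reactants and products stand as optimised in the gas phase. The reaction energies in the gas phase are 5.7 kcal/mol (the ethyl member) and 11.2 kcal/mol (the 4-pyridyl member); the difference comes to 5.5 kcal/mol, and the lower value belongs to the ethyl member. For the reaction energy in a conductor-like polarizable continuum model of toluene the calculation returns 5.8 kcal/mol for the ethyl member and 10.8 kcal/mol for the 4-pyridyl member; the two differ by 5.0 kcal/mol, with the ethyl member the lower. Run the 4-pyridyl member's reaction forwards and the ethyl member's backwards, on paper: the energy of that exchange is the 4-pyridyl member's reaction energy less the ethyl member's. As the medium changes, the ethyl member's reaction energy shifts by +0.1 kcal/mol, the 4-pyridyl member's by -0.4 kcal/mol; the difference reads +5.5 kcal/mol in the gas phase and +5.0 kcal/mol in the conductor-like model of toluene and so changes by 0.5 kcal/mol. From 50 reactions of this class 65 pairs were formed and counted: by size, reaction energies shift by 0.1 kcal/mol in the median and differences change by 0.2 kcal/mol; eight in ten differences change by no more than 0.4 kcal/mol; of 47 pairs with a lower member in the gas phase, that member is still the lower in the conductor-like model of toluene in 46, the other one in none, and the call is too close in 1; this pair is part of that count. Given a further pair from this class, carry the difference in the gas phase over unchanged; eight times out of ten the difference in the conductor-like model of toluene lies within 0.4 kcal/mol of that; the lower member stays the lower in 46 of 47 pairs that can be ranked; here the difference is no steadier than a single reaction energy, whose median shift is 0.1 kcal/mol against 0.2 kcal/mol; whether the continuum model is right in itself, these counts do not say. For this pair the rule is off by 0.5 kcal/mol, a miss outside the 0.4 kcal/mol that covers eight pairs in ten; in the gas phase as in the conductor-like model of toluene, the lower reaction energy belongs to the ethyl member.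

How often such an estimate holds was counted on some computed cases of the class; for further cases it may hold less often.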